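The reaction under study is `c1ccc(cc1)/[CH:4]=[CH:9]/S(=O)(N1CCN(C)CC1)=O.[cH:1]1[cH:3]o[cH:6][cH:7]1>>N1(CCN(CC1)C)S([C@@H:9]1[C@H:4]([C@@H:6]2[CH:7]=[CH:1][C@H:3]1O2)c1ccccc1)(=O)=O`. The forecaster's first thought was that the furan would be a poor diene, because reaction should cost it the stabilisation of its ring. The forecaster judged that the sulfonyl group should help by lowering the acceptor orbital of the alkene, though it should be a weaker activator than a carbonyl or cyano group. The forecaster argued that the phenyl group on C4 would work against the reaction, because its conjugation with the alkene would be lost as C4 pyramidalised. The forecaster expected dispersion between the aromatic rings and the sulfonamide group to offset part of these penalties. The forecaster concluded with one value for the barrier from these terms.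

For the geometry, the forecaster reasoned that the sulfonyl group would make C4 the electrophilic end of the alkene. Electron flow from the furan into C4 should place negative charge on C9 next to sulfur, and the furan ring should carry the positive charge. That charge pattern should make C4-C6 the shorter bond at the saddle point. The forecaster thought that the phenyl group would moderate this difference, since it would stabilise charge at C4 if attack came at C9. The sulfonyl group at C9 should also keep C9-C3 long. The forecaster concluded with a value for each of the two lengths, with C4-C6 the short one and C9-C3 the long one.

Read left to right, the step is a Diels-Alder reaction. Between the reactants and the product, C4-C6 and C9-C3 form, C7-C1 rises to a double bond, and C9-C4, C6-C7 and C1-C3 each drop to a single bond. The ring oxygen stays bonded to C6 and C3 in the product. Both energies and geometries are those of OrbMol v2, a neural network potential. The potential approximates ωB97M-V with def2-TZVPD. Energies and geometries both carry a correction from a small network taught on related steps at the potential's target DFT level. Barriers are counted from the separate molecules, in gas-phase electronic energy.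

For this step the calculation finds a barrier of 15.9 kcal/mol, and the blind guess of 20.0 kcal/mol for the barrier was 4.1 kcal/mol too high. The step as a whole has an energy of reaction of -14.4 kcal/mol, between the separated, relaxed molecules of both sides. A single starting conformer underlies the barrier.

Bond orders (Wiberg) and charges stem from GFN2-xTB. The two forming bonds carry a C4-C6 bond order of 0.33 at the saddle and a C9-C3 bond order of 0.37. The furan carbons show a C6-C7 bond order of 1.34, a C7-C1 bond order of 1.54 and a C1-C3 bond order of 1.31. The alkene carbons C9 and C4 share a C9-C4 bond order of 1.45. The substrate has taken up electron density at the saddle point, and the furan has given up electron density at the transition state.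

The product has C4-C6 of length 1.57 Å at the end of the path and C9-C3 measuring 1.57 Å at the product end of the path. The saddle-point geometry has C4-C6 at 2.16 Å at the transition state, and the forecast of 2.08 Å for C4-C6 lay 0.08 Å too short. The other new bond appears with C9-C3 measuring 2.10 Å at the transition state; the forecast of 2.36 Å for C9-C3 came out 0.26 Å too long. The sulfonyl group on the alkene lies under the diene (endo), and the other approach is not told here.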